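The forecaster saw this drawing: `COC(=O)C[C:6](=[CH2:9])[CH2:1][S@@:5](C)=[O:8]>>COC(=O)C[C:6]([CH2:9][O:8][S:5]C)=[CH2:1]`. The forecaster pictured the oxygen O8 on sulfur reaching across to the far alkene end C9 in one cyclic motion.

The step drawn here, read from left to right, is a [2,3]-sigmatropic rearrangement of an allylic sulfoxide or selenoxide (the Mislow-Evans type).

What does the drawing itself settle? C1 carries the sulfur S5, which also holds a methyl group and the oxygen O8. C6 holds C1, the terminal methylene C9 and the methylene that leads to the ester group. C9-O8 forms and C1-S5 breaks. C6-C1 rises to a double bond, while C9-C6 and S5-O8 each drop to a single bond. Five atoms, C1, S5, O8, C9 and C6, make up the ring at the transition state.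

How high should the climb be? The forecaster reasoned that the methylene would insulate the ester group from the reacting double bond. It expected at most a weak inductive pull from that group. The forecaster thought the alkyl group on C6 would stabilize the delocalized transition state a little. The small methyl on sulfur should offer neither hindrance nor special stabilization. The forecaster concluded that these groups would cause no large shift in the barrier.

Where should the transition state lie along the path? The forecaster assumed that the product side would be the less stable one. That should push the transition state slightly past the midpoint. The forecaster judged that the cyclic nature of the motion would keep it near the middle. The forecaster concluded that the transition state would be central.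

And the two partial bonds? The forecaster reasoned that C1-S5 would be the longer one because a carbon-sulfur bond would start out long. The forecaster expected the shorter carbon-oxygen bond C9-O8 to stay the tighter of the two.

Now the height of the climb. Barriers are counted from the reactant at its lowest located minimum; unless something else is named they are given in electronic energy with zero-point energy, in the gas phase, at ωB97M-V/def2-TZVP//B3LYP-D3(BJ)/def2-SVP. The calculation gives a barrier of 29.3 kcal/mol in electronic energy with zero-point energy above the reactant at its lowest located minimum at ωB97M-V/def2-TZVP//B3LYP-D3(BJ)/def2-SVP in the gas phase. The blind forecast of 22.0 kcal/mol for the barrier in electronic energy with zero-point energy above the reactant at its lowest located minimum at ωB97M-V/def2-TZVP//B3LYP-D3(BJ)/def2-SVP in the gas phase was 7.3 kcal/mol too low. For the whole step, the computed result is a reaction energy of 2.8 kcal/mol in electronic energy with zero-point energy between the separate, relaxed molecules of the two sides at ωB97M-V/def2-TZVP//B3LYP-D3(BJ)/def2-SVP in the gas phase.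

What kind of point is the top of the climb? The transition state has a single imaginary frequency of 281i cm-1, and the path runs in one stage.

The lengths come next. The carbon-sulfur bond opens with C1-S5 at 1.90 Å at the reactant end of the path. Next comes C1-S5 at 2.51 Å at the transition state. The forecast of 2.30 Å for C1-S5 was 0.21 Å too short. The carbon-oxygen bond stands with C9-O8 at 2.07 Å. The forecast of 2.02 Å for C9-O8 was 0.05 Å too short, which counts as a hit. The path closes with C9-O8 at 1.44 Å at the product end of the path.

What do the electrons show? By bond order is meant the Wiberg bond order in the IAO basis, by charge the IAO charge, at B3LYP-D3(BJ)/def2-SVP. The optimised structure carries C9-O8 with a bond order of 0.36 at the transition state and C1-S5 with a bond order of 0.34. Around these two, the ring holds C6-C1 with a bond order of 1.45, C9-C6 with a bond order of 1.44 and S5-O8 with a bond order of 1.16.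

The charges on sulfur and oxygen belong here as well. Sulfur shows S5 with a charge of 1.02 e at the reactant end of the path and S5 with a charge of 0.65 e at the transition state. Oxygen shows O8 with a charge of -0.88 e at the reactant end of the path and O8 with a charge of -0.69 e at the transition state.

The motion across the barrier is the next question. Of the stretching of the two forming and breaking bonds in the imaginary mode, C9-O8 makes up 70%.

How far along is the step at this point? C9-O8 stands at 38% of its change in bond order at the transition state, and C1-S5 stands at 58% of its change in bond order. At the transition state, C1-S5 is further along than C9-O8. On average the two forming and breaking bonds stand at 48% of their change in bond order at the transition state. The blind forecast that the transition state would be central holds: this is a central transition state.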